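`Cl[C:6]#[N+:4][N-:8]c1ccccc1.c1cc(C[C:3]#[CH:5])co1>>Cl[c:6]1[n:4][n:8](-c2ccccc2)[c:3](Cc2ccoc2)[cH:5]1`

`Cl[C:6]#[N+:4][N-:8]c1ccccc1.COCC[C:3]#[CH:5]>>COCC[c:3]1[n:8](-c2ccccc2)[n:4][c:6](Cl)[cH:5]1`

The two reactions shown share their class: either one, taken from left to right as drawn, is a 1,3-dipolar cycloaddition of a nitrile imine to an alkyne.

One group separates the two structures: the alkyne of the 3-furyl member carries a 3-furyl group where the alkyne of the methoxymethyl member carries a methoxymethyl group. Left-hand side, in both members: two molecules. One is the nitrile imine, a chain of C6, N4 and N8 with chlorine on C6 and a phenyl ring on N8. C6-N4 is drawn as a triple bond, N4 bears the formal plus charge and N8 the formal minus charge. The other molecule is a terminal alkyne, with C3 triple-bonded to C5 and a hydrogen on C5. Right-hand side, in both members: one molecule, built around a five-membered ring of C6, N4, N8, C3 and C5. C6-C5 and N8-C3 are the new bonds, and they close that ring. The two triple bonds are gone: C6-N4 and C5-C3 are drawn as ring bonds on the right. The formal charges on N4 and N8 are gone as well. Now the changed group. On the left-hand side, a methylene stands between it and C3, the internal alkyne carbon. On the right-hand side, that same methylene stands between it and C3, now a ring atom bonded to N8 and C5.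

The four numbers rest on the structures optimised at B3LYP-D3(BJ)/def2-SVP; only the level changes; the reaction energies stay electronic and in the gas phase; either member's reaction energy is a difference between the separate, relaxed molecules of the two sides: right-hand side less left-hand side; a difference of 1.0 kcal/mol or less is too close to call; above that, the lower reaction energy is the more negative or less positive one.

Taken at B3LYP/def2-SVP, the reaction energy is -102.5 kcal/mol in the 3-furyl member's case and -105.2 kcal/mol in the methoxymethyl member's, so that the methoxymethyl member lies 2.7 kcal/mol lower.

At B3LYP-D3(BJ)/def2-SVP the reaction energy of the 3-furyl member is -113.7 kcal/mol and that of the methoxymethyl member -114.2 kcal/mol, 0.5 kcal/mol from each other: no lower member is named.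

The methoxymethyl member's reaction energy less the 3-furyl member's equals the energy of an exchange on paper, in which the methoxymethyl member's reaction runs forwards and the 3-furyl member's backwards.

On going from B3LYP/def2-SVP to B3LYP-D3(BJ)/def2-SVP the reaction energy of the 3-furyl member shifts by -11.2 kcal/mol, the one of the methoxymethyl member by -9.0 kcal/mol; the difference reads -2.7 kcal/mol at B3LYP/def2-SVP and -0.5 kcal/mol at B3LYP-D3(BJ)/def2-SVP and so changes by 2.2 kcal/mol.

From 136 reactions of this class 114 pairs were formed and counted: one reaction energy shifts by 7.9 kcal/mol and a pair's difference by 0.5 kcal/mol (median sizes); in eight pairs out of ten the difference changes by 1.4 kcal/mol at most; for the 94 pairs that can be ranked at B3LYP/def2-SVP, the ranking at B3LYP-D3(BJ)/def2-SVP is the same in 85, reversed in none and too close to call in 9; this pair was itself counted.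

Given a further pair from this class, the difference at B3LYP/def2-SVP serves as the estimate at B3LYP-D3(BJ)/def2-SVP, to within 1.4 kcal/mol eight times out of ten; the lower member stays the lower in 85 of 94 pairs that can be ranked; one reaction energy alone shifts by 7.9 kcal/mol in the median, at least double the 0.5 kcal/mol of a difference; the accuracy of either level is not what these counts test.

Carried over unchanged, this pair's difference would be off by 2.2 kcal/mol, outside the 1.4 kcal/mol allowed; and a ranking is possible at B3LYP/def2-SVP (the methoxymethyl member lower) but not at B3LYP-D3(BJ)/def2-SVP.

How often such an estimate holds was counted on some computed cases of the class; for further cases it may hold less often.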